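The forecaster thought of the ester group at once on seeing `CCOC(=O)[c:5]1[n:8][n:7][cH:4][n:2][n:1]1.[CH:10]#[CH:3]>>CCOC(=O)[C@@:5]12[N:8]=[N:7][C@@H:4]([N:2]=[N:1]1)[CH:3]=[CH:10]2`.

As drawn, from left to right, this step is a Diels-Alder reaction of an azine with an alkyne.

Partner A is `CCOC(=O)[c:5]1[n:8][n:7][cH:4][n:2][n:1]1`, which bears N1, N2, C4, C5, N7 and N8, and partner B is `[CH:10]#[CH:3]`, which bears C3 and C10. Partner A is a ring of six atoms. The ester group stands on C5, and a hydrogen stands on C4. C5-C10 and C4-C3 are the two bonds that form. The product `CCOC(=O)[C@:5]12[CH:10]=[CH:3][C@H:4]([N:2]=[N:1]1)[N:7]=[N:8]2` has C5 and C4 as bridgeheads, linked through N1-N2, through N8-N7 and through C10-C3.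

The forecaster reasoned that the ester should make the ring readier to react than the ring without it. It judged partner B a poor partner all the same, and it guessed a figure for the barrier counted from the complex of the two. The forecaster reasoned that the ester would draw the accepting orbital partly onto itself and take up room at C5. It expected C4 to engage the alkyne more fully, and it expected C4-C3 to be the shorter of the two forming bonds, with C5-C10 the longer. The forecaster reasoned that a strongly exothermic step with both forming bonds still long should have its transition state on the reactant side. It concluded that the position would be early.

Now to the computed structure. The saddle point has a single imaginary frequency of 476i cm-1. Of the stretching of the two forming bonds in the imaginary mode, C5-C10 makes up 45%.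

Start with C5, the carbon with the ester group, where the optimised structure has a C5-C10 distance of 2.19 Å at the transition state. The forecast of 2.30 Å for C5-C10 was 0.11 Å too long, which counts as a hit. At C4, which bears the hydrogen, the saddle point has a C4-C3 distance of 2.17 Å. The forecast of 2.20 Å for C4-C3 was 0.03 Å too long, which counts as a hit. C5-C10 at the transition state, 2.19 Å, and C4-C3, 2.17 Å, are about the same. For scale, the finished product has a C5-C10 distance of 1.48 Å at the product end of the path and a C4-C3 distance of 1.49 Å.

Distances give one view of the new bonds, and electron counts between atoms give another. The bond orders are of Wiberg's kind, in the IAO basis and the charges are IAO charges, at B3LYP-D3(BJ)/def2-SVP. The two new bonds carry a C5-C10 bond order of 0.31 at the transition state and a C4-C3 bond order of 0.33. C5-C10 stands at 29% of its change in bond order, and C4-C3 stands at 31% of its change in bond order. On average the two forming bonds stand at 30% of their change in bond order, with a synchronicity of 0.97 at the transition state. C4-C3 and C5-C10 are about equally far along at the transition state.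

The old framework has its own numbers. The side of the ring through N1 and N2 shows a C5-N1 bond order of 1.25 at the transition state, an N1-N2 bond order of 1.59 and an N2-C4 bond order of 1.26. The side through N8 and N7 shows a C5-N8 bond order of 1.25, an N8-N7 bond order of 1.59 and an N7-C4 bond order of 1.26. The two alkyne carbons share a C10-C3 bond order of 2.56.

The blind forecast that the transition state would be early holds: this is an early transition state. Along the path the bonds change in one stage.

The four reacting carbons can be followed by their charges as well. C5 carries 0.17 e on C5 at the reactant end of the path, then 0.14 e on C5 at the transition state. C4 carries 0.09 e on C4 at the reactant end of the path, then 0.06 e on C4 at the transition state. On the other partner, C10 carries -0.19 e on C10 at the reactant end of the path, then -0.15 e on C10 at the transition state. C3 carries -0.21 e on C3 at the reactant end of the path, then -0.17 e on C3 at the transition state.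

Energies come next. Unless the sentence names something else, read every energy as electronic energy at ωB97X-D/def2-TZVP on geometries from B3LYP-D3(BJ)/def2-SVP in the gas phase and every barrier as measured from the complex of the two partners. Among the frontier orbitals, the calculation places the LUMO of partner A at -3.3 eV at B3LYP-D3(BJ)/def2-SVP and the HOMO of partner B at -8.0 eV at B3LYP-D3(BJ)/def2-SVP. The gap from the HOMO of partner A to the LUMO of partner B at B3LYP-D3(BJ)/def2-SVP, 7.8 eV, is larger than the gap from the HOMO of partner B to the LUMO of partner A at B3LYP-D3(BJ)/def2-SVP, 4.7 eV.

Bending the two molecules into shape has a price. The electronic distortion energy of partner A at B3LYP-D3(BJ)/def2-SVP in the gas phase, 21.1 kcal/mol, is larger than that of partner B, 7.1 kcal/mol. Against that price stands an electronic interaction energy of -17.8 kcal/mol between the two distorted partners at the transition state at B3LYP-D3(BJ)/def2-SVP in the gas phase. Counted from the separated molecules, the step shows a barrier that comes to 10.4 kcal/mol above the separated molecules, in electronic energy at B3LYP-D3(BJ)/def2-SVP in the gas phase.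

The step as a whole comes to a -39.6 kcal/mol reaction energy between the minima at the two ends of the path, in electronic energy at ωB97X-D/def2-TZVP//B3LYP-D3(BJ)/def2-SVP in the gas phase.

For the climb itself, the computed path has a barrier that comes to 21.1 kcal/mol above the complex of the two partners, in electronic energy at ωB97X-D/def2-TZVP//B3LYP-D3(BJ)/def2-SVP in the gas phase. The blind forecast of 19.0 kcal/mol for the barrier in electronic energy above the complex of the two partners at ωB97X-D/def2-TZVP//B3LYP-D3(BJ)/def2-SVP in the gas phase was 2.1 kcal/mol too low.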